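Let us begin with what the forecaster could see, and what not. On the board it had the two drawn structures, the list of bonds that change, and the question; it had no geometry and no energy from any calculation. The reactant is `C[C:5]1=[CH:4][CH:8]2[N:6]1[N:1]2C`. We read it off together: a four-membered ring of C5, C4, C8 and N6, with a double bond drawn between C5 and C4, shares one edge with a three-membered ring of C8, N6 and N1. That shared edge is C8-N6. A methyl group stands on C5, another on N1. The product is `C[c:5]1[cH:4][cH:8][n:1](C)[n:6]1`, a single five-membered ring with the same two methyl groups. As drawn, one bond has to go: C8-N6 breaks, and the two small rings merge into one.

Now the forecaster's line of thought. The forecaster reasoned that opening the shared edge would relieve both small rings at once. It reasoned further that the product ring would gain a closed sextet, so the driving force should be very large. From such a driving force it expected a transition state close to the reactant. The breaking bond should then need only a limited stretch before the system runs on to the product. The forecaster thought that the two methyl groups would ease the opening somewhat. It also thought that the nitrogen lone pairs would have to reorganize, so some resistance should remain. On balance it expected a low barrier.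

We turn to the geometry of the breaking bond. The calculation gives C8-N6 measuring 1.46 Å at the reactant end of the path, and then C8-N6 measuring 1.90 Å at the transition state. On that length: the forecast of 1.92 Å for C8-N6 is 0.02 Å longer than the calculated value and counts as a hit. The saddle point carries a single imaginary frequency of 1007i cm-1, and the path has a single stage.

Next we ask how the electrons are distributed at that point. A word on the bookkeeping: the bond orders are of Wiberg's kind, in the IAO basis and the charges are IAO charges, at B3LYP-D3(BJ)/def2-SVP. For the opening edge the calculation gives a C8-N6 bond order of 0.48 at the transition state. Around the ring we find an N1-C8 bond order of 1.28, a C5-N6 bond order of 1.16 and a C5-C4 bond order of 1.60. Another ring bond shows a C8-C4 bond order of 1.04. The two ends of the opening bond deserve a look as well. On carbon the calculation gives a charge of 0.07 e on C8 at the reactant end of the path and a charge of 0.20 e on C8 at the transition state. On nitrogen it gives a charge of -0.25 e on N6 at the reactant end of the path and a charge of -0.39 e on N6 at the transition state. How far along is the breaking bond, then? By the calculation, C8-N6 stands at 59% of its change in bond order. On the position of the saddle point: the blind forecast that the transition state would be early does not hold: the saddle point is central.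

That leaves the energies. The convention, said once for all of us at the board: what follows is electronic energy at ωB97M-V/def2-TZVP on geometries from B3LYP-D3(BJ)/def2-SVP in the gas phase wherever nothing else is named, with each barrier counted from the minimum at the reactant end of the path. For the whole step the calculation gives a reaction energy in electronic energy between the minima at the two ends of the path at ωB97M-V/def2-TZVP//B3LYP-D3(BJ)/def2-SVP in the gas phase that comes to -79.5 kcal/mol. For the climb to the saddle point it gives a barrier in electronic energy above the minimum at the reactant end of the path at ωB97M-V/def2-TZVP//B3LYP-D3(BJ)/def2-SVP in the gas phase that comes to 27.1 kcal/mol. On the barrier: the blind forecast of 12.0 kcal/mol for the barrier in electronic energy above the minimum at the reactant end of the path at ωB97M-V/def2-TZVP//B3LYP-D3(BJ)/def2-SVP in the gas phase lies 15.1 kcal/mol under the calculated value.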